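How far along its path does the saddle point of this step lie, and where does that put the step among others of its kind?

Let us start at the reactant end of the path, where no bond has begun to change and the partners are still two separate molecules. The reaction as drawn is `[Cl:7][C:5][Cl:8].CN(C)C(=O)[C:3]#[CH:4]>>CN(C)C(=O)[C:3]1=[CH:4][C@:5]1([Cl:7])[Cl:8]`. The step drawn here, read from left to right, is an addition of a singlet carbene to an alkyne (a cyclopropene forms).

Now read the left side slowly, one partner at a time. One partner, `[Cl:7][C:5][Cl:8]`, is built around a single carbon, C5, which is bonded to Cl7 and to Cl8 and to no other atom. It carries no hydrogen. The other partner, `[CH:4]#[C:3]C(=O)N(C)C`, is an alkyne, with C3 and C4 joined by a triple bond. C4 is the terminal carbon of that triple bond and carries one hydrogen. C3 carries the carbonyl carbon of a dimethylamide group, whose nitrogen bears two methyl groups. The two ends of the triple bond therefore differ as drawn: one bears a hydrogen, the other an amide carbonyl.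

Next, look at the right side, `CN(C)C(=O)[C:3]1=[CH:4][C:5]1([Cl:7])[Cl:8]`. Compare it with the left side atom by atom. Every atom of the two partners is still present, and no bond breaks as drawn. Both new bonds end on C5: C5-C4 forms, and C5-C3 forms. C3-C4 is drawn triple on the left and double on the right. The drawn product holds a three-membered ring. Walking around it from C3, you pass C4, then C5, and return to C3.

The groups stay where they were. C3 keeps the dimethylamide group, C4 keeps its hydrogen, and C5 keeps Cl7 and Cl8, now as a carbon with four bonds. Each of those two carbon-chlorine bonds is drawn single on both sides.

So the two ends of the path are clear from the drawings alone. How far have C5-C4 and C5-C3 come at the saddle point between them?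

Energies are electronic, at B3LYP-D3(BJ)/def2-SVP in the gas phase, counted from the complex of the two partners; how far a bond has come means the share made of its change in Wiberg bond order between the path's two ends. The step has a barrier of 2.1 kcal/mol and a reaction energy of -66.5 kcal/mol. The saddle point has C5-C4 at 2.26 Å (bond order 0.23) and C5-C3 at 2.68 Å (bond order 0.17). 19%: so far, on the mean, the two forming bonds have come at the saddle point; over 45 steps of the class, computed alike, the median is 26%, and the middle eight tenths run from 18% to 31%: this step lies at the lower edge of that span. Of these steps the half with a reaction energy of -66.8 kcal/mol or under has its saddle points at a median of 26%, the other half at 24%: in this class the two halves do not part clearly; this step is of the less downhill half. Its class beside two others computed alike, in the order of their median reaction energies; each gives that median and the median of how far the bonds have come at the saddle points: this step's class, 45 steps: -66.8 kcal/mol, 26%; a ring closure of an alpha-diazoimine to a 1,2,3-triazole, 54 steps: -22.4 kcal/mol, 20%; a [1,5]-sigmatropic hydrogen shift, 508 steps: -3.4 kcal/mol, 49%.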